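`CC(C)(C)[C:2]1=[CH:4][C@:10]2(Cl)[C:11](=O)[O:1][C@H:7]1[CH:6]=[CH:3]2>>O=[C:11]=[O:1].CC(C)(C)[c:2]1[cH:7][cH:6][cH:3][c:10](Cl)[cH:4]1`

`O=[C:11]1[O:1][C@@H:7]2[CH:6]=[CH:3][C@@:10]1(Cl)[CH:4]=[C:2]2c1cccs1>>O=[C:11]=[O:1].Cl[c:10]1[cH:3][cH:6][cH:7][c:2](-c2cccs2)[cH:4]1`

The pair shown is made of two reactions of a single class: each time, from left to right as drawn, a retro-Diels-Alder loss of carbon dioxide from the bicyclic adduct of a 2-pyrone and an alkyne.

Both reactions share one frame: a carbon ring of C2, C4, C10, C3, C6 and C7 whose atoms C10 and C7 are bridged by C11 and O1, with chlorine on C10. On each left-hand side stands that bicyclic adduct as one molecule. On each right-hand side stand two molecules: carbon dioxide, made of C11, O1 and the carbonyl oxygen, and a benzene ring carrying chlorine on C10 and the varied group on C2. Two bonds are gone on the right-hand side, C10-C11 and C7-O1, and no two atoms are bonded there that were apart on the left-hand side. O1-C11 rises to a double bond. C10-C3, C10-C4, C6-C7 and C7-C2, single bonds on the left-hand side, gain double-bond character as bonds of the benzene ring, and C3-C6 and C4-C2, the drawn double bonds of the left-hand side, become bonds of that ring. The one group changed is the substituent on C2: tert-butyl in the tert-butyl member, a thiophene ring bound through the carbon next to sulfur in the 2-thienyl member. On the left-hand side C2 is bonded to C7, so the group sits next to an atom of a breaking bond, and C4 stands between C2 and C10. On the right-hand side the group sits on the ring carbon C2, again bonded to C7 and again separated from C10 by C4.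

The four numbers rest on the structures optimised at B3LYP-D3(BJ)/def2-SVP; the reaction energies compared are electronic ones, for the gas phase; one definition serves both members: right-hand side less left-hand side, taken between the separate, relaxed molecules of the two sides; lower means more negative or less positive, and a lower member is named only where the two differ by more than 1.0 kcal/mol. At B3LYP/def2-SVP the tert-butyl member shows a reaction energy of -55.5 kcal/mol, the 2-thienyl member one of -56.8 kcal/mol; the difference comes to 1.3 kcal/mol, and the lower value belongs to the 2-thienyl member. The tert-butyl member has a reaction energy of -49.1 kcal/mol at B3LYP-D3(BJ)/def2-SVP, the 2-thienyl member one of -50.8 kcal/mol: a difference of 1.7 kcal/mol, and the 2-thienyl member lies lower. On paper, the 2-thienyl member's reaction forwards and the tert-butyl member's backwards add up to an exchange, whose energy is the 2-thienyl member's reaction energy less the tert-butyl member's. Putting B3LYP-D3(BJ)/def2-SVP in place of B3LYP/def2-SVP shifts the tert-butyl member's reaction energy by +6.4 kcal/mol and the 2-thienyl member's by +6.0 kcal/mol; that takes the difference from -1.3 kcal/mol to -1.7 kcal/mol: a change of 0.4 kcal/mol. From 247 reactions of this class 329 pairs were formed and counted: signs aside, the median is 5.8 kcal/mol for a reaction energy's shift and 0.2 kcal/mol for a difference's change, and 0.4 kcal/mol bounds the change in eight pairs out of ten; a lower member is named at B3LYP/def2-SVP in 251 pairs; at B3LYP-D3(BJ)/def2-SVP that member stays lower in 239, gives way in none, and the call is too close in 12; this pair is one of the pairs counted for the class. Looking ahead to the next pair of this class, take the difference as it stands at B3LYP/def2-SVP and use that value at B3LYP-D3(BJ)/def2-SVP: eight pairs out of ten stay within 0.4 kcal/mol; the ranking is kept in 239 of 251 ranked pairs; for a single reaction energy the median shift is 5.8 kcal/mol: at least twice a difference's 0.2 kcal/mol; what is measured is the change of level, not the error of either level. Carried over unchanged, this pair's difference would be off by 0.4 kcal/mol, within the 0.4 kcal/mol allowed; the ranking is the same both times: the 2-thienyl member lies lower at B3LYP/def2-SVP and at B3LYP-D3(BJ)/def2-SVP.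

How often such an estimate holds was counted on some computed cases of the class; for further cases it may hold less often.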